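In `C[N:1]1C[C:2](C#N)=[N:7][C:5]1=O>>C[N:1]1C[C:2]1(C#N)[N:7]=[C:5]=O`, which bonds have to be made and broken? N1-C2 has to be made, and N1-C5 has to be broken. A class here gathers steps in which the same bonds change; in this step a carbon-nitrogen bond forms, a carbon-nitrogen bond breaks, a carbon-nitrogen single bond becomes a double bond and a carbon-nitrogen double bond becomes a single bond; its fellow members are steps that start from one molecule, from a public data set, recomputed here. The sorting looks at the changing bonds and at which of them share an atom, at nothing beyond in the molecule; the members hold up to 10 non-hydrogen atoms. What do you find at these atoms in the reactant? The molecule is a five-membered ring: you go from N1 through a methylene carbon to C2, on to N7, on to C5 and back to N1. N1 bears a methyl group. C2 bears a cyano group and is double-bonded to N7. C5 bears a carbonyl oxygen and has single bonds to N7 and N1. What is new in the product? N1-C2 closes a three-membered ring, an aziridine, made of N1, the methylene carbon and C2. N1-C5 is lost, and the five-membered ring opens. C2-N7 drops to a single bond, and C5-N7 rises to a double bond. C2 now bears the cyano group and an isocyanate group, with N7 as its nitrogen and C5 as its carbon. And the reacting atoms at the saddle point? There N1, C2, N7 and C5 form a ring of four atoms. Gas phase, electronic energies, barriers from the minimum at the reactant end of the path; the geometries come from B3LYP-D3(BJ)/def2-SVP. This step's barrier reads 69.5 kcal/mol at B3LYP-D3(BJ)/def2-SVP and 68.8 kcal/mol at ωB97M-V/def2-TZVP, a move by -0.7 kcal/mol. Of its class 116 steps are computed alike: for them that move has a median of -1.3 kcal/mol, and eight of ten lie between -3.4 kcal/mol and +0.4 kcal/mol: this step lies inside that span. The class moves by -1.3 kcal/mol in the median, by less than its allowance; on a single step the median may help or not; the barrier at ωB97M-V/def2-TZVP of a next step computed alike is estimated by its barrier at B3LYP-D3(BJ)/def2-SVP with the class's median added, give or take 2.1 kcal/mol: of the steps counted, eight of ten or more bear that out. Taken as it is, this step's barrier at B3LYP-D3(BJ)/def2-SVP misses the one at ωB97M-V/def2-TZVP by 0.7 kcal/mol; adding the median gives 68.2 kcal/mol and leaves 0.6 kcal/mol: within the allowance. This step is one of the 116 steps counted.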